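In `CC(C)c1cn[c:3]([O:6]/[CH:9]=[N:7]/C)nc1>>CC(C)c1cn[c:3]([N:7](C)[CH:9]=[O:6])nc1`, the bond C3-N7 has to be made and the bond C3-O6 has to be broken. As drawn, from left to right, this step is a Chapman rearrangement. C3 is the ring carbon between the two ring nitrogens; it carries O6 on the left and N7 on the right. O6 and N7 are linked through C9, which bears one hydrogen, and N7 keeps its methyl group. In the drawing, O6-C9 rises to a double bond and C9-N7 drops to a single bond. The ring and its isopropyl group stand unchanged on both sides.

The saddle point and the minima on both sides were optimised at B3LYP-D3(BJ)/def2-SVP; each of the other levels discussed in this case is a single point on those geometries. How high is this saddle point above the reactant? How far does that height differ from level to level, and what becomes of the reaction energy? The setting, unless another is named: electronic energy, B3LYP-D3(BJ)/def2-SVP, the gas phase, with a barrier measured from the reactant at its lowest located minimum.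

Two of the other levels keep the basis set of the optimisation. For the first of them, from B3LYP-D3(BJ)/def2-SVP to B3LYP/def2-SVP//B3LYP-D3(BJ)/def2-SVP the barrier, counted from the reactant at its lowest located minimum, moves by 0.5 kcal/mol: the two values count as about the same; both barriers are in electronic energy in the gas phase. For the second, from B3LYP-D3(BJ)/def2-SVP to ωB97X-D/def2-SVP//B3LYP-D3(BJ)/def2-SVP the barrier, counted from the reactant at its lowest located minimum, moves by 0.5 kcal/mol: the two values count as about the same; both barriers are in electronic energy in the gas phase. The remaining two levels change the basis set as well. With the first of this pair, from B3LYP-D3(BJ)/def2-SVP to PBE0-D3(BJ)/def2-TZVP//B3LYP-D3(BJ)/def2-SVP the barrier, counted from the reactant at its lowest located minimum, falls by 1.4 kcal/mol; both barriers are in electronic energy in the gas phase. With the second, from B3LYP-D3(BJ)/def2-SVP to M06-2X/def2-TZVP//B3LYP-D3(BJ)/def2-SVP the barrier, counted from the reactant at its lowest located minimum, rises by 3.9 kcal/mol; both barriers are in electronic energy in the gas phase.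

Now the barriers themselves, in the same order. The calculation assigns this saddle point a barrier of 35.3 kcal/mol above the reactant at its lowest located minimum, in electronic energy at B3LYP-D3(BJ)/def2-SVP in the gas phase. The first single point yields a barrier of 35.8 kcal/mol above the reactant at its lowest located minimum, in electronic energy at B3LYP/def2-SVP//B3LYP-D3(BJ)/def2-SVP in the gas phase. Next in the sequence comes a barrier of 35.8 kcal/mol above the reactant at its lowest located minimum, in electronic energy at ωB97X-D/def2-SVP//B3LYP-D3(BJ)/def2-SVP in the gas phase. The third single point yields a barrier of 33.9 kcal/mol above the reactant at its lowest located minimum, in electronic energy at PBE0-D3(BJ)/def2-TZVP//B3LYP-D3(BJ)/def2-SVP in the gas phase. The sequence closes with a barrier of 39.2 kcal/mol above the reactant at its lowest located minimum, in electronic energy at M06-2X/def2-TZVP//B3LYP-D3(BJ)/def2-SVP in the gas phase.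

What, then, separates the two ends of the path? The level of the optimisation assigns this step a -28.0 kcal/mol reaction energy between the reactant and the product, each at its lowest located minimum, in electronic energy at B3LYP-D3(BJ)/def2-SVP in the gas phase. The first single point yields a -26.5 kcal/mol reaction energy between the reactant and the product, each at its lowest located minimum, in electronic energy at B3LYP/def2-SVP//B3LYP-D3(BJ)/def2-SVP in the gas phase. Next comes a -28.7 kcal/mol reaction energy between the reactant and the product, each at its lowest located minimum, in electronic energy at ωB97X-D/def2-SVP//B3LYP-D3(BJ)/def2-SVP in the gas phase. The third single point yields a -25.9 kcal/mol reaction energy between the reactant and the product, each at its lowest located minimum, in electronic energy at PBE0-D3(BJ)/def2-TZVP//B3LYP-D3(BJ)/def2-SVP in the gas phase. The sequence closes with a -23.9 kcal/mol reaction energy between the reactant and the product, each at its lowest located minimum, in electronic energy at M06-2X/def2-TZVP//B3LYP-D3(BJ)/def2-SVP in the gas phase.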